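`CC[S:7]([CH2:3][CH3:5])=[N:9]C(=O)c1cc(F)cc(F)c1`

The bonds to make and break, H5-N9, H5-C5 and C3-S7, have their heavy atoms labelled in this reaction: `CC[S:7]([CH2:3][CH3:5])=[N:9]C(=O)c1cc(F)cc(F)c1>>[CH2:5]=[CH2:3].CC[S:7][NH:9]C(=O)c1cc(F)cc(F)c1`. As drawn, from left to right, this step is a syn elimination of a sulfilimine over five centres, the nitrogen taking the beta hydrogen, giving an alkene and a sulfenamide. The starting molecule is built around one sulfur, S7, which carries two ethyl groups and a double bond to N9. One of those ethyl groups is the reacting one: C3 is its methylene end, bonded to S7, and C5 is its methyl end, with H5 among its three hydrogens. N9 bears no hydrogen in the reactant. Its other bond goes to the carbon of a carbonyl group, and that carbon sits on a benzene ring with two fluorine atoms, each meta to the carbonyl carbon. Read along the bonds, H5, C5, C3, S7 and N9 make a chain of five atoms, with H5 and N9 at its two ends. In the step, H5-C5 breaks and C3-S7 breaks. C5-C3 rises to a double bond, and these two carbons make up ethene, a separate molecule. H5-N9 forms. The sulfur-nitrogen link is drawn double in the reactant and single in the product, where S7 bears one ethyl group and N9, and N9 bears S7, the former H5 and the acyl group. In the steps of this class one molecule passes through the saddle point; either barrier is a height above the reactant at its lowest located minimum; energies, harmonic frequencies and geometries are from B3LYP-D3(BJ)/def2-SVP, gas phase. The zero-point energy is the vibrational energy left at absolute zero; the saddle point's share less the starting point's is added to the electronic barrier. A barrier of 22.3 kcal/mol with zero-point energy stands beside this step's electronic barrier of 26.1 kcal/mol: the correction is -3.8 kcal/mol. 95 steps of the class are counted: their median correction is -3.7 kcal/mol, and four of five run from -3.9 kcal/mol to -3.5 kcal/mol; this step's correction lies inside that range. Take 3.7 kcal/mol off a further step's electronic barrier to estimate its barrier with zero-point energy; of the class's counted steps at least four in five lay within the margin, 0.2 kcal/mol. Tried on this step: 26.1 kcal/mol with 3.7 kcal/mol taken off comes to 22.4 kcal/mol; the calculation gives 22.3 kcal/mol: 0.1 kcal/mol off, inside the margin. This step's electronic barrier is better taken from ωB97M-V/def2-TZVP, which on the same geometries gives 37.4 kcal/mol.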